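Start with what sits at the reacting atoms in this step: `[BH3-:5][NH3+:8].COC(OC)[C:7](C)=[O:9]>>[BH2:5][NH2:8].COC(OC)[C@H:7](C)[OH:9]`. The step drawn here, read from left to right, is a transfer of two hydrogens from an amine borane to a carbonyl group.

On the left stands the amine borane, a boron joined directly to a nitrogen. B5 carries three hydrogens and a formal negative charge, N8 carries three hydrogens and a formal positive charge, and nothing else is attached to either atom. H5 is one of the hydrogens on B5, and H8 is one of the hydrogens on N8. The partner is a small ketone. Its carbonyl carbon C7 bears a methyl group and a neighbouring carbon that holds two methoxy groups and one hydrogen; C7 itself has no hydrogen. O9 is the carbonyl oxygen, double-bonded to C7 and attached to nothing else.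

The pairing of the atoms is as follows: H5 ends on carbon and H8 ends on oxygen. The B5-H5 bond breaks and the H5-C7 bond forms. The H8-N8 bond breaks and the H8-O9 bond forms. C7-O9 drops to a single bond. B5-N8 is drawn as a single bond on both sides of the arrow. The methyl group and the two methoxy groups stay as drawn.

What is new on the right is an alcohol: C7 now bears the former H5 and is drawn with one defined configuration, and O9 bears the former H8 as a hydroxyl group. B5 and N8 are each left with two hydrogens and no formal charge.

Geometries from B3LYP-D3(BJ)/def2-SVP; on them electronic energies in the gas phase, barriers from the complex of the two partners. From the separated molecules this step's barrier at M06-2X/def2-TZVP reads 0.8 kcal/mol; they first bind to a complex 13.0 kcal/mol below them, and from that complex the barriers here are counted. The barrier of this step: 13.8 kcal/mol at M06-2X/def2-TZVP; 15.9 kcal/mol at ωB97M-V/def2-TZVP; the move, +2.1 kcal/mol. Over 155 steps of the class, computed alike, that change has a median of +2.3 kcal/mol; its middle eight tenths run from +1.7 kcal/mol to +2.9 kcal/mol: this step lies inside that span. What to allow for on a next step of this class computed alike: 0.6 kcal/mol around the barrier at M06-2X/def2-TZVP with the class's median added, as in eight of ten or more of these steps. On this step itself 13.8 kcal/mol with the median added gives 16.1 kcal/mol, 0.2 kcal/mol from the 15.9 kcal/mol at ωB97M-V/def2-TZVP: within that allowance; taken as it is, the barrier at M06-2X/def2-TZVP misses that at ωB97M-V/def2-TZVP by 2.1 kcal/mol; this step is itself among the 155 steps counted.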